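The forecaster thought at once that this would be a very costly step. The reactant `C=[C:6](C[C:3](OO)=[O:5])[C:9](C)=[CH2:4]` gives two products, `C=[C:6]1C[C:3]1(OO)[OH:5]` and `C[C:9]#[CH:4]`. Four bonds are made or lost between the drawn structures, and the reacting atoms sit in a ring of six atoms at the saddle point. C3-C6 forms and closes a three-membered ring. O5-H4 forms, and the C3-O5 double bond drops to a single bond. C6-C9 breaks, and C4-H4 breaks, which leaves C9 and C4 as the two ends of a triple bond in the small product.

The forecaster reasoned that the hydrogen on C4 is held by a strong bond and that nothing would soften the cost of giving it up. It reasoned that C4 and C9 would have to become linear inside a ring that should keep them bent. The forecaster argued that closing a three-membered ring would add cost while the new bond is made, and that the conjugation of the two alkenes would be given up as well. To the forecaster the carbonyl oxygen was a reasonable taker of the hydrogen, and the hydroperoxy group was thought to be a bystander. The forecaster concluded that the products should lie well above the reactant, and that the barrier would therefore be high. It reasoned further that the transition state should look like the products. The bond from C4 to the hydrogen was expected to be stretched well beyond the middle of its breaking, and the bond from the oxygen to the hydrogen was expected to be close to its final length.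

Now the geometry. The calculation gives lengths of 1.72 Å for C3-C6 and 1.39 Å for O5-H4 and 2.56 Å for C6-C9 and 1.23 Å for C4-H4 at the transition state. For the electronic side of the same picture, the bond orders are of Wiberg's kind, in the IAO basis and the charges are IAO charges, at B3LYP-D3(BJ)/def2-SVP on the data set's geometries. On the two carbon-carbon bonds: C3-C6 stands at 66% of its change in bond order at the transition state, and C6-C9 stands at 79% of its change in bond order. On the two bonds to the hydrogen: C4-H4 stands at 40% of its change in bond order, and O5-H4 stands at 35% of its change in bond order. For the hydrogen transfer set against the ring closure, C3-C6 is further along than C4-H4 at the transition state. The calculation also finds that on average the four forming and breaking bonds stand at 55% of their change in bond order at the transition state. At the departing three-carbon unit the calculation gives a C9-C4 bond order of 2.27, and at the carbonyl group it gives a C3-O5 bond order of 1.32.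

The next question is how high the saddle point stands. For the energies, barriers are counted from the reactant as the data set optimised it on its own; unless something else is named they are given in electronic energy, in the gas phase, at B3LYP-D3/TZVP. The energies are the RGD1 data set's own, at B3LYP-D3/TZVP; the set assigned the saddle point to this reaction with a trained classifier and reports no path followed from it at a DFT level; bond orders and charges are ours, at B3LYP-D3(BJ)/def2-SVP on the data set's geometries. The calculation gives a 126.2 kcal/mol barrier in electronic energy at B3LYP-D3/TZVP in the gas phase (above the reactant as the data set optimised it on its own). For the two sides set against each other it gives a reaction energy of 85.5 kcal/mol in electronic energy at B3LYP-D3/TZVP in the gas phase (between the molecules of the two sides, each as the data set optimised it on its own). For the back reaction, propyne adding to the small ring, it gives a reverse barrier of 40.7 kcal/mol in electronic energy at B3LYP-D3/TZVP in the gas phase (above the separate products, each as the data set optimised it on its own).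

Guess by guess, then. On the height: the blind forecast of 65.0 kcal/mol for the barrier in electronic energy at B3LYP-D3/TZVP in the gas phase (above the reactant as the data set optimised it on its own) came out 61.2 kcal/mol too low. On the look of the saddle point: the blind forecast that the transition state would be late does not hold: this is a central transition state. On the bond to oxygen: the blind forecast of 1.15 Å for O5-H4 at the transition state came out 0.24 Å too short. On the bond to carbon: the forecast of 1.45 Å for C4-H4 came out 0.22 Å too long.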